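`C[C:5]#[N+:3][S-:6].c1csc([CH:8]=[O:1])c1`

A methyl group sits on C5 of the nitrile sulfide `C[C:5]#[N+:3][S-:6]`, and a thiophene ring sits on C8 of the aldehyde `c1csc([CH:8]=[O:1])c1`, with a single hydrogen as the other substituent there. The step as drawn is `C[C:5]#[N+:3][S-:6].c1csc([CH:8]=[O:1])c1>>C[C:5]1=[N:3][S:6][O:1][C@@H:8]1c1cccs1`. As drawn, from left to right, this step is a 1,3-dipolar cycloaddition of a nitrile sulfide to a carbonyl group. This way round is one of two ways in which these two partners could add; calculation alone does not settle which way such partners take in an experiment.

In the nitrile sulfide, C5 and N3 share a triple bond, N3 carries the formal positive charge and S6 the formal negative charge. S6 is the terminal sulfur of this molecule and is a different atom from the ring sulfur of the thiophene. In the aldehyde, C8 and O1 share a double bond. The left-hand side has two separate molecules and the right-hand side has one: the product `C[C:5]1=[N:3][S:6][O:1][C@@H:8]1c1cccs1` contains a five-membered ring with nitrogen, sulfur and oxygen in a row. Two bonds form, C5-C8 and S6-O1, each joining an end of the nitrile sulfide to an atom of the carbonyl group. As drawn, no bond breaks: C5-N3 drops to a double bond and C8-O1 drops to a single bond. The formal charges on N3 and S6 are gone on the product side. C8 is a stereocentre in the product, and the drawing gives it one configuration.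

Each reaction energy is the difference between the separate, relaxed molecules of the two sides: what the product side has, less what the reactant side has; in this class two molecules become one; geometries, harmonic frequencies and energies are all computed at B3LYP-D3(BJ)/def2-SVP in the gas phase; free energies are for ideal gases at 298.15 K, each species at 1 atm. A correction of +14.8 kcal/mol leads from this step's reaction energy of -10.0 kcal/mol in electronic energy to 4.8 kcal/mol in free energy. The entropy term alone comes to +12.9 kcal/mol: the product is one molecule where two moved and turned freely, and that motion is now vibration; the rest of the correction, +1.9 kcal/mol, is zero-point energy and thermal enthalpy. Over all 22,021 computed steps in which two molecules become one, whatever their class, none larger than 28 non-hydrogen atoms, the corrections centre on a median of +18.1 kcal/mol, with four in five between +16.1 kcal/mol and +19.7 kcal/mol; so a step of no known class is estimated by its electronic reaction energy plus 18.1 kcal/mol, with 2.0 kcal/mol as the margin. That margin comes from the classes counted, most of them cycloadditions, and does not hold for every class: many steps that join two molecules add only about 15 kcal/mol. Counting this class alone, 63 steps give a median correction of +17.1 kcal/mol, four in five between +15.7 kcal/mol and +18.1 kcal/mol; the step told here stands under that range. With the class known, add 17.1 kcal/mol to a further step's electronic reaction energy to get the one in free energy, with a margin of 1.4 kcal/mol (how far that range reaches from its median); a margin here is on the correction alone, not on the reaction energy's own accuracy. Worked on this step, the rule by the count of molecules gives 8.1 kcal/mol; computed: 4.8 kcal/mol; 3.3 kcal/mol apart, outside the count's margin of 2.0 kcal/mol. The class's rule on this step: -10.0 kcal/mol plus 17.1 kcal/mol gives 7.1 kcal/mol, 2.3 kcal/mol from the computed 4.8 kcal/mol, outside the class's margin of 1.4 kcal/mol; of the two the class's rule lands nearer. This step's electronic reaction energy is better taken from ωB97M-V/def2-TZVP, which on the same geometries gives -21.5 kcal/mol. In free energy that makes -6.7 kcal/mol, which is downhill, not uphill.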